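`O=[S@@:8]1[CH2:5][C:4](c2ccccc2Cl)=[CH:2][CH2:1][O:3]1`

Two bonds are at stake, C5-S8 and C1-O3, in the reaction `O=[S@@:8]1[CH2:5][C:4](c2ccccc2Cl)=[CH:2][CH2:1][O:3]1>>O=[S:8]=[O:3].Clc1ccccc1[C:4](=[CH2:5])[CH:2]=[CH2:1]`. The step drawn here, read from left to right, is a retro-hetero-Diels-Alder loss of sulfur dioxide from a sultine to a diene. The sultine `O=[S@@:8]1[CH2:5][C:4](c2ccccc2Cl)=[CH:2][CH2:1][O:3]1` is a six-membered ring whose atoms, in sequence, are S8, C5, C4, C2, C1 and O3, with O3 closing back onto S8. S8 carries a second oxygen outside the ring by a double bond, and it is a stereocentre as drawn. C5 and C1 are methylene carbons. C4 and C2 share the double bond of the ring; C2 bears one hydrogen, and C4 bears a phenyl ring with chlorine on the carbon next to the point of attachment. No bond forms between atoms that are apart in the sultine; the product side holds two separate molecules. Sulfur dioxide `O=[S:8]=[O:3]` consists of S8, O3 and the oxygen from outside the ring, and O3-S8 rises to a double bond. The diene `[CH2:1]=[CH:2][C:4](=[CH2:5])c1ccccc1Cl` is an open chain of C5, C4, C2 and C1, in which C5-C4 rises to a double bond, C2-C1 rises to a double bond, and C4-C2 drops to a single bond. C5 and C1 are its two terminal carbons, each now bonded to carbon and hydrogen alone. Each reaction energy is taken between the separate, relaxed molecules of the two sides; the geometries come from B3LYP-D3(BJ)/def2-SVP and stay the same at both levels; all energies are electronic energies in the gas phase. The reaction energy of this step is 10.9 kcal/mol at B3LYP/def2-SVP, 16.9 kcal/mol at B3LYP-D3(BJ)/def2-SVP; that is a shift of +6.0 kcal/mol. Within the class, over 326 counted steps, the shift has a median of +7.7 kcal/mol, eight of ten from +6.0 kcal/mol to +8.9 kcal/mol; among those counted, this step lies at the lower end of that span. For a further step of this class, the estimate of the reaction energy at B3LYP-D3(BJ)/def2-SVP is the value at B3LYP/def2-SVP plus 7.7 kcal/mol, with a margin of 1.7 kcal/mol (how far the span above reaches from its median); it is the shift's spread that the margin measures: how near either level comes to the true value is another matter. For this step the rule yields 10.9 kcal/mol plus 7.7 kcal/mol, that is 18.6 kcal/mol; the value computed at B3LYP-D3(BJ)/def2-SVP is 16.9 kcal/mol, a gap of 1.7 kcal/mol, inside the margin. The def2-SVP basis is too small for the bonds of oxidised sulfur. With the geometries unchanged, a better level, ωB97M-V/def2-TZVP, gives this step a reaction energy of +10.1 kcal/mol.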